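`CC(=O)/[CH:7]=[N+:1](/C)[O-:5].N#C/[CH:9]=[CH:3]\C#N`

Trust the drawing first, and nothing else. C7 carries one hydrogen and a carbonyl group whose carbon bears a methyl group. Its neighbour N1 carries a methyl group and O5; N1 has the positive formal charge and O5 the negative one. In the other molecule, C9 and C3 are joined by a double bond, and each of the two carries one hydrogen and one cyano group. Here is the step as drawn: `CC(=O)/[CH:7]=[N+:1](/C)[O-:5].N#C/[CH:9]=[CH:3]\C#N>>CC(=O)[C@@H:7]1[N:1](C)[O:5][C@H:3](C#N)[C@@H:9]1C#N`.

The step drawn here, read from left to right, is a 1,3-dipolar cycloaddition of a nitrone to an alkene.

Now count what has to change, and count it from the structures alone. Two bonds form, C7-C9 and O5-C3. C7-N1 drops to a single bond, and C9-C3 drops to a single bond. The product as drawn holds a five-membered ring. Its members, in turn, are C7, N1, O5, C3 and C9. The carbonyl group stays on C7, and the cyano groups stay on C9 and C3. N1 and O5 carry no formal charge there. The path followed in the calculation is the exo one, with the cyano group as reference, and the carbonyl group on C7 is s-trans.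

A drawing of the two ends gives no heights and no distances between them. Two conventions come with the numbers. For what comes now, unless something else is named, barriers are counted from the complex of the two partners and given in electronic energy, in the gas phase, at B3LYP-D3(BJ)/def2-SVP. The charges are IAO charges and the bond orders are of Wiberg's kind, in the IAO basis.

Take C7 and C9, and O5 and C3: how far apart do they stand at a point in the stretch where the bonds change? 25% into the stretch of the path in which the bonds change, the electronic energy at B3LYP-D3(BJ)/def2-SVP in the gas phase stands at 8.5 kcal/mol above the complex of the two partners; C7-C9 is 2.49 Å long (bond order 0.14), O5-C3 is 2.25 Å long (0.16). Where, then, does the transition state lie? The transition state comes at 56% of the stretch of the path in which the bonds change. And what does reaching it cost? The calculation gives a barrier that comes to 14.4 kcal/mol in electronic energy above the complex of the two partners at B3LYP-D3(BJ)/def2-SVP in the gas phase. Beside it stands a barrier that comes to 15.5 kcal/mol in electronic energy above the complex of the two partners at ωB97M-V/def2-TZVP//B3LYP-D3(BJ)/def2-SVP in the gas phase.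

How far have the bond changes come at that transition state? Judged by how far the bond changes have come at the transition state, 46% on average (under 40% early, over 60% late), the transition state is central; the per cent of the stretch says where it lies on the way, which is another measure. Along the path the bonds change in one stage.

Now C7-C9 and O5-C3 again: what lengths and bond orders do they have past that point? 75% into the stretch of the path in which the bonds change, the electronic energy at B3LYP-D3(BJ)/def2-SVP in the gas phase stands at 9.7 kcal/mol above the complex of the two partners; C7-C9 is 1.89 Å long (bond order 0.68), O5-C3 is 1.79 Å long (0.65). From the point at 75% of that stretch the energy has 19.4 kcal/mol yet to fall to the minimum at the product end of the path. In the calculation, the step has a -9.7 kcal/mol reaction energy in electronic energy between the minima at the two ends of the path at B3LYP-D3(BJ)/def2-SVP in the gas phase. B3LYP-D3(BJ)/def2-SVP puts this step's reaction energy too high: on the same geometries ωB97M-V/def2-TZVP gives -19.9 kcal/mol.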